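Each partner carries a methoxy group on a carbon that takes part in the reaction. In the diene `CO/[CH:9]=[CH:7]/[CH:6]=[CH2:2]`, the four chain carbons are C9, C7, C6 and C2. The methoxy group sits on C9, at one end of this chain, and C2 at the other end is a methylene end with two hydrogens and no substituent. C7 and C6, the inner carbons, carry one hydrogen each. In the alkene `CO/[CH:5]=[CH:3]/[N+](=O)[O-]`, the double bond joins C5 and C3. C5 bears a methoxy group and C3 bears a nitro group, and these two groups are drawn trans across that double bond. The two molecules combine as `CO/[CH:9]=[CH:7]/[CH:6]=[CH2:2].CO/[CH:5]=[CH:3]/[N+](=O)[O-]>>CO[C@H:9]1[CH:7]=[CH:6][CH2:2][C@H:5](OC)[C@H:3]1[N+](=O)[O-]`. As drawn, from left to right, this step is a Diels-Alder reaction.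

Two bonds form, C2-C5 and C9-C3. Each joins one end of the diene to one carbon of the alkene: the methylene end C2 bonds to the methoxy-bearing C5, and the methoxy-bearing C9 bonds to the nitro-bearing C3. C2-C6, C7-C9 and C5-C3 are each drawn double in the reactants, and each drops to a single bond. C6-C7, single in the diene, rises to a double bond. At the saddle point the reacting atoms C2, C6, C7, C9, C3 and C5 form a ring of six atoms, and the transition state is endo. The product is a cyclohexene with a ring of six carbons, and C6-C7 is its one double bond. C9 and C5 each now bear a methoxy group on a ring stereocentre, and C3, the third stereocentre, bears the nitro group.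

Counted from the separated molecules: electronic energies, gas phase, geometries from B3LYP-D3(BJ)/def2-SVP throughout. +4.8 kcal/mol: by so much this step's barrier moves from B3LYP-D3(BJ)/def2-SVP, 10.4 kcal/mol, to B3LYP-D3(BJ)/def2-TZVP, 15.2 kcal/mol. Over 3,831 steps of the class, computed alike, that change has a median of +4.1 kcal/mol; its middle eight tenths run from +3.3 kcal/mol to +5.1 kcal/mol: this step lies inside that span. The barrier at B3LYP-D3(BJ)/def2-SVP with the class's median added came within 1.0 kcal/mol of the barrier at B3LYP-D3(BJ)/def2-TZVP in eight of ten or more of these steps: allow for as much on a next step of the class. For this step too the sum came within the allowance: 14.5 kcal/mol, 0.7 kcal/mol from its barrier at B3LYP-D3(BJ)/def2-TZVP.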